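The question: which bonds change in `COC(OC)[C:2](=[CH2:3])[CH-:6][N+:4]#[C:9]C>>COC(OC)[C:2]1=[CH:6][N:4]=[C:9](C)[CH2:3]1`, and what do two calculations on one set of geometries give for the barrier of this step?

As drawn, from left to right, this step is a 1,5-electrocyclisation of a C-vinyl nitrile ylide.

The bond to be made is C9-C3, between the two ends of the chain C3, C2, C6, N4, C9. The drawn structures show no bond broken outright. Three drawn bonds change order: C2-C3 drops from a double to a single bond, C9-N4 drops from a triple to a double bond, and C6-C2 rises to a double bond.

In the reactant, C3 is a terminal methylene carbon with two hydrogens, joined only to C2. C2 bears no hydrogen; its third substituent is a dimethoxymethyl group, a carbon with one hydrogen and two methoxy groups. C6 carries one hydrogen and the formal negative charge, and it links C2 to N4. N4 carries the formal positive charge and has two neighbours, C6 and C9. C9 is the other end of the triple bond and bears a methyl group. The dimethoxymethyl group and the methyl group stand on the chain as substituents, and neither has a bond that changes.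

The product is a five-membered ring of C2, C6, N4, C9 and C3, with both formal charges gone. In it C3 is a ring methylene with its two hydrogens, C9 holds the methyl group, C2 the dimethoxymethyl group and C6 its one hydrogen, while N4 has only its two ring neighbours, C6 and C9.

Counted from the reactant at its lowest located minimum: electronic energies, gas phase, geometries from B3LYP-D3(BJ)/def2-SVP throughout. At M06-2X/def2-TZVP this step's barrier is 13.1 kcal/mol, at ωB97M-V/def2-TZVP 10.1 kcal/mol: a move by -3.0 kcal/mol. The class's own record, 66 steps computed alike: a median move of -2.8 kcal/mol, eight of ten from -3.2 kcal/mol to -2.6 kcal/mol: this step lies inside that span. The barrier at M06-2X/def2-TZVP with the class's median added came within 0.4 kcal/mol of the barrier at ωB97M-V/def2-TZVP in eight of ten or more of these steps: allow for as much on a next step of the class. For this step the sum is 10.3 kcal/mol and the barrier at ωB97M-V/def2-TZVP 10.1 kcal/mol: 0.2 kcal/mol apart, within the allowance; with nothing added the two barriers lie 3.0 kcal/mol apart; this step is itself among the 66 steps counted.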